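Question: for the cycloaddition `CC[C:8]1=[CH:6][CH:9]=[CH:1]C1.O=C[C:3](Br)=[CH2:2]>>CC[C@:8]12C[C@H:1]([CH:9]=[CH:6]1)[CH2:2][C@@:3]2(Br)C=O`, how long are the two new bonds at the transition state, where on the path does that transition state lie, and how high is the barrier?

The forecaster could see the two drawn reactants, the drawn product, the bonds that change, and the level and medium asked for. It could see no energy, no optimised distance, no bond order and no charge. What the drawings show is this: partner A is `CC[C:8]1=[CH:6][CH:9]=[CH:1]C1`, which bears C1, C6, C8 and C9, and partner B is `[CH2:2]=[C:3](Br)C=O`, which bears C2 and C3. C8 carries the ethyl group and C1 is the other end of the four-carbon chain C8, C6, C9, C1, which lies in a five-membered ring. C3 carries the bromine atom and the aldehyde group, and C2 is a plain methylene end. C8-C3 forms and C1-C2 forms. C8-C6 drops to a single bond, C9-C1 drops to a single bond, C3-C2 drops to a single bond, and C6-C9 rises to a double bond. The reacting atoms make up a ring of six atoms at the saddle point, in the exo arrangement with the s-cis aldehyde.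

From these drawings the forecaster reasoned toward its guesses as follows. The forecaster thought that the aldehyde group and the bromine atom would pull electron density out of the double bond of the bromine-bearing molecule. The ethyl group, it reasoned, should make the ring molecule somewhat richer in electrons. A rich four-carbon unit meeting a low-lying empty orbital should then face a barrier that is not large. The forecaster argued that the ethyl group would concentrate reactivity at the remote chain end and that the two substituents would concentrate the empty orbital at the methylene end. The bond between those two unsubstituted ends was therefore expected to be the one further along at the saddle point. The other new bond would join two substituted carbons in the weaker orbital pairing, and it was expected to stay long there. The forecaster assumed a strong release of energy, and it inferred that the geometry at the saddle point would still look like the separated partners. An early transition state was thus expected.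

Now to the computed structure, beginning with the bond between the substituted carbons. The optimised saddle point has a C8-C3 distance of 2.84 Å at the transition state. On that distance, the forecast of 2.70 Å for C8-C3 came out 0.14 Å too short, which counts as a hit. The bond between the unsubstituted ends comes next, and here the calculation finds a C1-C2 distance of 1.99 Å. The forecast of 2.05 Å for C1-C2 came out 0.06 Å too long, which counts as a hit.

How far have the two bonds come in terms of bond order? For what follows, the charges are IAO charges and the bond orders are of Wiberg's kind, in the IAO basis, at B3LYP-D3(BJ)/def2-SVP. By that measure C8-C3 has covered 14% of the way to its product bond order at the transition state, and C1-C2 has covered 50% of the way to its product bond order. Over both, the two forming bonds have made 32% of their change in bond order on average. Concerning the place of the saddle point on the path, the blind forecast that the transition state would be early holds: this is an early transition state.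

What remains is the height of the saddle point. The convention is stated once: energies are given in electronic energy at ωB97M-V/def2-TZVP//B3LYP-D3(BJ)/def2-SVP in the gas phase, unless something else is named, and a barrier is counted from the separated molecules. The climb comes out as a barrier of 9.1 kcal/mol in electronic energy above the separated molecules at ωB97M-V/def2-TZVP//B3LYP-D3(BJ)/def2-SVP in the gas phase. Set against that number, the blind forecast of 15.5 kcal/mol for the barrier in electronic energy above the separated molecules at ωB97M-V/def2-TZVP//B3LYP-D3(BJ)/def2-SVP in the gas phase came out 6.4 kcal/mol too high.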